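What the forecaster could see were the structures, the bonds that change, the level of theory, the medium and the question asked; what it could not see was any number from the calculation. A discussion of this case therefore begins where the forecaster began, with the drawing. The step is `C1CC1[NH2+:5][BH3-:6].CCC[CH:8]=[O:1]>>C1CC1[NH:5][BH2:6].CCC[CH2:8][OH:1]`. As drawn, from left to right, this step is a transfer of two hydrogens from an amine borane to a carbonyl group. Partner A is `[BH3-:6][NH2+:5]C1CC1`, which bears N5, H5, B6 and H6, and partner B is `CCC[CH:8]=[O:1]`, which bears O1 and C8.

The drawing alone settles a good deal. In partner A, N5 carries H5, B6 and a three-membered carbon ring, and B6 carries H6. N5 bears a formal positive charge and B6 a formal negative one, whereas both atoms are neutral in the drawn product. In partner B, C8 carries a propyl chain and is double-bonded to O1. Two bonds form, H5-O1 and H6-C8, and two break, H5-N5 and B6-H6. C8-O1 drops to a single bond, so the drawn product has an alcohol oxygen that bears H5 on a carbon that now bears H6.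

From this starting point the forecaster reasoned that H6 would move to C8 as a hydride while H5 would move to O1 as a proton. It pictured both transfers as coupled in one cyclic arrangement. The forecaster thought that an unbranched chain would leave C8 reasonably electrophilic and open to hydride delivery. It judged that the cyclopropyl group should make H5 a bit more acidic and should help the proton half of the transfer. The forecaster argued that a cyclic arrangement would avoid charge separation. It assumed that the complex would already be arranged for transfer, and it inferred from these points a definite free-energy barrier counted from that complex. For the geometry, the forecaster reasoned that hydride transfer to carbon would be the more advanced event, and it expected a clear stretch of B6-H6. It expected H5-N5 to stretch less, since it thought the proton transfer would complete once negative charge had developed on O1. The forecaster concluded that the transition state would be central, roughly midway between the two ends of the path.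

The calculation can now speak to each of these items in turn. The setting, unless another is named: free energy (harmonic, 1 atm), ωB97M-V/def2-TZVP//B3LYP-D3(BJ)/def2-SVP, the gas phase, with a barrier measured from the complex of the two partners. The overall balance of the step comes out as a -14.8 kcal/mol reaction energy at ωB97M-V/def2-TZVP//B3LYP-D3(BJ)/def2-SVP in the gas phase, in free energy (harmonic, 1 atm), between the minima at the two ends of the path. How high is the climb from the complex? The calculation arrives at a 14.8 kcal/mol barrier at ωB97M-V/def2-TZVP//B3LYP-D3(BJ)/def2-SVP in the gas phase, in free energy (harmonic, 1 atm), above the complex of the two partners. The blind forecast of 21.0 kcal/mol for the barrier in free energy (harmonic, 1 atm) above the complex of the two partners at ωB97M-V/def2-TZVP//B3LYP-D3(BJ)/def2-SVP in the gas phase proved 6.2 kcal/mol too high.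

Reaching the saddle point asks both partners to change shape. The electronic distortion energy of partner A at B3LYP-D3(BJ)/def2-SVP in the gas phase, 20.4 kcal/mol, is larger than that of partner B, 16.0 kcal/mol. The calculation sets beside these an electronic interaction energy of -38.0 kcal/mol between the two distorted partners at the transition state at B3LYP-D3(BJ)/def2-SVP in the gas phase. The frontier orbitals offer one further pair of numbers: the gap from the HOMO of partner A to the LUMO of partner B at B3LYP-D3(BJ)/def2-SVP, 6.6 eV, is smaller than the gap from the HOMO of partner B to the LUMO of partner A at B3LYP-D3(BJ)/def2-SVP, 7.6 eV.

The geometry comes next, beginning with the two breaking bonds. The path takes the nitrogen-bound hydrogen from an H5-N5 distance of 1.03 Å at the reactant end of the path to an H5-N5 distance of 1.15 Å at the transition state. The forecast of 1.14 Å for H5-N5 proved 0.01 Å too short, which counts as a hit. On the boron side, the optimised structures run from a B6-H6 distance of 1.23 Å at the reactant end of the path to a B6-H6 distance of 1.37 Å at the transition state. The forecast of 1.35 Å for B6-H6 proved 0.02 Å too short, which counts as a hit. Of the forming bonds, the one to oxygen has an H5-O1 distance of 1.36 Å and reaches an H5-O1 distance of 0.97 Å at the product end of the path. The one to carbon has an H6-C8 distance of 1.39 Å at the transition state and reaches an H6-C8 distance of 1.11 Å at the product end of the path.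

Lengths alone leave open how far each bond has come, and for that the electronic structure is needed. By bond order is meant the Wiberg bond order in the IAO basis, by charge the IAO charge, at B3LYP-D3(BJ)/def2-SVP. For the breaking bonds, the bond order of B6-H6 at the transition state, 0.52, is smaller than that of H5-N5, 0.59. For the forming bonds, the bond order of H6-C8 at the transition state, 0.42, is larger than that of H5-O1, 0.29. The two bonds between heavy atoms show a C8-O1 bond order of 1.36 at the transition state and a B6-N5 bond order of 0.90. On the boron atom the computed charge goes from -0.36 e on B6 at the reactant end of the path to -0.17 e on B6 at the transition state. The carbonyl carbon goes from 0.30 e on C8 at the reactant end of the path to 0.19 e on C8 at the transition state.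

These values can be put on a common scale. H5-O1 has covered 29% of the way to its product bond order, and H5-N5 has covered 29% of the way to its product bond order. H6-C8 has covered 45% of the way to its product bond order, and B6-H6 has covered 47% of the way to its product bond order. Along the path the bonds change in one stage, with a synchronicity of 0.85 at the transition state. The four forming and breaking bonds have made 38% of their change in bond order on average at the transition state. On the position of the saddle point along the path: the blind forecast that the transition state would be central does not hold: the transition state is early.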